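Let's begin at the reactant end of the path, before any bond has started to change. Two molecules stand at that end, and their step runs `C[C:3](=[CH2:5])[CH:7]=[O:8].C1C[CH:9]=[CH:4]1>>C[C:3]1=[CH:7][O:8][C@@H:9]2CC[C@@H:4]2[CH2:5]1`. The step drawn here, read from left to right, is a hetero-Diels-Alder reaction of a heterodiene with an alkene.

What is the molecule on the left? It is an unsaturated aldehyde, and the four atoms that concern you lie in a row: C5, C3, C7 and O8. C5 is a methylene end, doubly bonded to C3. C3 carries a methyl group and is singly bonded to C7. C7 is the aldehyde carbon: it bears one hydrogen and is doubly bonded to O8. O8 has no other substituent.

And its partner? It is cyclobutene, a ring of four carbons. C4 and C9 are the two carbons of its double bond. Each bears one hydrogen, and the two remaining ring atoms are methylene groups, one joined to C4 and one joined to C9.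

So what has to change? Two new bonds form, both between the partners, and each starts from an end of the row of four atoms. C5-C4 is a new bond from the methylene end to one carbon of the ring. O8-C9 is a new bond from the oxygen to the other. Inside the row, C5-C3 drops to a single bond and C7-O8 drops to a single bond, while C3-C7 rises to a double bond. In the cyclobutene, C4-C9 drops to a single bond.

Now walk round the product: C3, C7, O8, C9, C4, C5 and back to C3. That is a six-membered ring, and its one double bond has the methyl group at C3 and a hydrogen at C7. The four-membered ring is still there, fused to the new ring through C4-C9.

What lies between these two ends? A transition state of exo shape, in which the reacting atoms form a ring of six atoms. Where on the path does that saddle point stand, and how far have the bonds come there?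

How far a bond has come means the share that it has made of its change in Wiberg bond order between the path's two ends; energies are electronic, at B3LYP-D3(BJ)/def2-SVP, in the gas phase, counted from the complex of the two partners. This step's barrier is 19.9 kcal/mol and its reaction energy -32.2 kcal/mol. The saddle point has C5-C4 at 2.06 Å (bond order 0.45) and O8-C9 at 2.22 Å (bond order 0.25). There the two forming bonds have come 36% of their way on the mean; in its class, 165 steps computed alike, the median is 35% and eight of ten lie between 28% and 42%: this step lies inside that span. Of these steps the half with a reaction energy of -29.0 kcal/mol or under has its saddle points at a median of 30%, the other half at 39%: in this class the bonds have come less far at the saddle points of the more downhill steps; this step is of the more downhill half. Three classes computed alike, in the order of their median reaction energies, each with that median and with the median of how far the bonds have come at its saddle points: 120 steps of the kind a 1,3-dipolar cycloaddition of an azomethine imine to an alkene: -37.5 kcal/mol, 31%; this step's own class, 165 steps: -29.0 kcal/mol, 35%; 44 steps of the kind a loss of carbon dioxide from a 1,3,4-oxathiazol-2-one to a nitrile sulfide: +8.6 kcal/mol, 62%. Over the steps of this step's class the bond in C5-C4's place is the further along at the saddle point in 63 of every 100, the one in O8-C9's place in 0; in 37 the two are level or no call can be made; in this step C5-C4 is the further along.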